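Start at the reactant end of the path, where every bond is as drawn on the left of this reaction: `Fc1cc(F)cc([N+:5]([BH3-:1])=[CH2:9])c1>>Fc1cc(F)cc([N:5]([BH2:1])[CH3:9])c1`. Read the left side like any drawing on a notebook page. B1 is a boron carrying three hydrogens, and one of them is named H1. B1 is bonded to N5, and the drawing puts a formal minus charge on boron and a formal plus charge on nitrogen. N5 also carries a benzene ring with two fluorines, one on each side of the ring, both meta to N5. N5 is joined by a double bond to C9, a methylene carbon.

Now the right side. The former H1 is bonded to C9, so C9 is a methyl carbon there. B1 has two hydrogens left, and N5 holds no formal charge. Across the arrow, one bond forms, H1-C9, and one breaks, B1-H1. C9-N5 drops to a single bond. The other two hydrogens on B1 stay on B1 in the drawing, and the two hydrogens on C9 stay on C9. The ring and its fluorines are drawn the same on both sides. Count the atoms and both sides hold the same ones, so this is a move inside one molecule.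

The step drawn here, read from left to right, is a hydride shift from boron to carbon in the Lewis adduct of a borane and an imine. The step starts from the Lewis adduct of the borane and the imine, and the B-N bond stays; the saddle point and the path are computed here for that adduct alone, in the gas phase.

A chemist who has to judge this step wants three things from the calculation: how high the climb is, where its top lies, and what the atoms look like along the way. For the energies, what follows is electronic energy at B3LYP-D3(BJ)/def2-SVP in the gas phase, with each barrier counted from the minimum at the reactant end of the path, wherever nothing else is named. For the bonds, by bond order is meant the Wiberg bond order in the IAO basis.

How high is the climb that moves H1 from B1 to C9? The calculation finds a barrier that comes to 25.6 kcal/mol above the minimum at the reactant end of the path, in electronic energy at B3LYP-D3(BJ)/def2-SVP in the gas phase, and beside it stands a barrier that comes to 25.8 kcal/mol above the minimum at the reactant end of the path, in electronic energy at ωB97M-V/def2-TZVP//B3LYP-D3(BJ)/def2-SVP in the gas phase.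

Where on the way does the transition state lie? The transition state lies at 17% of the stretch of the path in which the bonds change. The two forming and breaking bonds have made 14% of their change in bond order at the transition state, on average: by that measure (under 40% early, over 60% late) it is early; where it lies on the way, in per cent of the stretch, is another measure.

How far does H1 stand from B1 and from C9 at that spot? 17% into the stretch of the path in which the bonds change, the electronic energy at B3LYP-D3(BJ)/def2-SVP in the gas phase stands at 25.6 kcal/mol above the minimum at the reactant end of the path; H1-C9 is 2.00 Å long (bond order 0.10), B1-H1 is 1.26 Å long (0.81).

What do H1-C9 and B1-H1 look like near the close of that stretch? 99% into that stretch the energy stands at -6.4 kcal/mol; H1-C9 is 1.11 Å long (bond order 0.90), B1-H1 is 2.02 Å long (0.04).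

The path goes on beyond the point at 99% of that stretch: the energy there is still 27.3 kcal/mol above the minimum at the product end of the path. The step as a whole carries a -33.7 kcal/mol reaction energy between the minima at the two ends of the path, in electronic energy at B3LYP-D3(BJ)/def2-SVP in the gas phase.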